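A: On seeing `O=[N+]([O-])CC(O)O` and `O=[N+]([O-])[C@@H](O)CO`, the forecaster pictured two groups trading places across the carbon-carbon bond. It reasoned that both migrating atoms would have to bridge the two carbons at once.

B: Let me read the bonds off the labelled drawing, `O=[N+:2]([O-])[CH2:1][CH:6](O)[OH:4]>>O=[N+:2]([O-])[C@@H:6](O)[CH2:1][OH:4]`. C1-N2 breaks and C6-N2 forms. C6-O4 breaks and C1-O4 forms. The bond between C1 and C6 is drawn the same on both sides.

A: Yes. The forecaster argued that four bonds would be partly made and partly broken at one moment with poor overlap. It thought that the nitro nitrogen would be a poor migrating group, since it could not stabilise a bridging position as a lone-pair donor could.

B: And the oxygen?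

A: The forecaster reasoned that the hydroxyl oxygen could bridge to some degree through its lone pairs. It thought that the second hydroxyl group on C6 would help the carbon that gives up its oxygen, but that this relief would not change the outcome. It therefore expected a very costly passage.

B: Where on the path did it put the saddle point?

A: The forecaster judged the two isomers to be of like stability. From that it expected a transition state about midway. It expected the breaking bond from C1 to nitrogen to be stretched, and it expected the forming bond from C1 to oxygen to be the tighter of the two.

B: Then to the optimised geometry. What does the ring of four reacting atoms look like?

A: Start at the nitro group. The reactant minimum has C1-N2 measuring 1.50 Å at the reactant end of the path, and the saddle point has C1-N2 measuring 2.21 Å at the transition state. The forecast of 2.10 Å for C1-N2 came out 0.11 Å too short, which counts as a hit.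

B: And the oxygen arriving at the same carbon?

A: The computed structure shows C1-O4 measuring 1.78 Å. On that distance, the forecast of 1.95 Å for C1-O4 came out 0.17 Å too long.

B: How are the other two sides of the ring?

A: There the geometry has C6-N2 measuring 2.49 Å and C6-O4 measuring 1.93 Å.

B: Lengths are one gauge. What do the bond orders say about progress?

A: A word on definitions: the charges are IAO charges and the bond orders are of Wiberg's kind, in the IAO basis, at B3LYP-D3(BJ)/def2-SVP. By that count, C1-N2 has covered 75% of the way to its product bond order at the transition state, while C6-N2 has covered 9% of the way to its product bond order. For the oxygen, C6-O4 has covered 65% of the way to its product bond order and C1-O4 has covered 48% of the way to its product bond order.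

B: And over all four?

A: The four forming and breaking bonds have made 49% of their change in bond order on average. As to where the saddle point lies: the blind forecast that the transition state would be central holds: the saddle point is central.

B: That leaves the energy. Under which convention?

A: For the energies, what follows is electronic energy at ωB97M-V/def2-TZVP on geometries from B3LYP-D3(BJ)/def2-SVP in the gas phase wherever nothing else is named, with each barrier counted from the minimum at the reactant end of the path. The two minima are separated by a reaction energy in electronic energy between the minima at the two ends of the path at ωB97M-V/def2-TZVP//B3LYP-D3(BJ)/def2-SVP in the gas phase that comes to 5.3 kcal/mol. At this level, they lie further apart than the forecaster's guess of like stability suggested.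

B: How high is the climb?

A: The calculation finds an 80.7 kcal/mol barrier in electronic energy above the minimum at the reactant end of the path at ωB97M-V/def2-TZVP//B3LYP-D3(BJ)/def2-SVP in the gas phase. The blind forecast of 65.0 kcal/mol for the barrier in electronic energy above the minimum at the reactant end of the path at ωB97M-V/def2-TZVP//B3LYP-D3(BJ)/def2-SVP in the gas phase came out 15.7 kcal/mol too low.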